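`C/[CH:6]=[S+:5]/[O-:1].CC(C)(C)[C:8]#[CH:3]>>CC(C)(C)[C:8]1=[CH:3][O:1][S:5][C@@H:6]1C`

`C/[CH:6]=[S+:5]/[O-:1].FC(F)(F)[C:8]#[CH:3]>>C[C@H:6]1[S:5][O:1][CH:3]=[C:8]1C(F)(F)F`

As drawn, from left to right, either reaction is a 1,3-dipolar cycloaddition of a sulfine (a thiocarbonyl oxide) to an alkyne.

The tert-butyl member and the trifluoromethyl member start from the same sulfine, a chain of three heavy atoms: C6, which carries a methyl group and a hydrogen, is double-bonded to S5, and S5 is joined to O1. As drawn, S5 bears a positive formal charge and O1 a negative one. The second molecule in each case is a terminal alkyne, with a hydrogen on C3 and a substituent on C8, the two carbons joined by the triple bond C8-C3. The same new bonds form in both reactions: C6-C8 forms between the sulfine carbon and the substituted alkyne carbon, and O1-C3 forms between the sulfine oxygen and the alkyne carbon that carries the hydrogen. C6-S5 drops to a single bond, and C8-C3 drops to a double bond. No bond breaks as drawn. The one group that changes is the substituent on C8: tert-butyl in the tert-butyl member, trifluoromethyl in the trifluoromethyl member. It sits directly on a reacting atom, C8, which takes up the new bond to C6. Each product is a neutral ring of five atoms, O1, S5, C6, C8 and C3, with the double bond C8-C3 in the ring, the methyl group on C6 and the changed group on C8.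

One set of geometries, from B3LYP-D3(BJ)/def2-SVP, serves both kinds of energy, and the harmonic frequencies come from there too; all barriers here come from one level, B3LYP-D3(BJ)/def2-SVP, in the gas phase; at 1.0 kcal/mol or less a gap counts as too close to call; for either member a barrier is the height above the separated molecules; zero-point-corrected means that the zero-point energy of the harmonic vibrations is added to the electronic energy.

For the tert-butyl member the barrier in electronic energy is 15.1 kcal/mol, for the trifluoromethyl member it is 5.8 kcal/mol, a gap of 9.3 kcal/mol with the trifluoromethyl member as the lower.

The tert-butyl member comes to a barrier of 16.4 kcal/mol in the zero-point-corrected energy, the trifluoromethyl member to one of 7.0 kcal/mol: the trifluoromethyl member has the lower barrier, by 9.4 kcal/mol.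

The change from electronic energy to the zero-point-corrected energy moves the tert-butyl member's barrier by +1.3 kcal/mol and the trifluoromethyl member's by +1.2 kcal/mol; the gap between the two, counted as the trifluoromethyl member's barrier less the tert-butyl member's, changes from -9.3 kcal/mol to -9.4 kcal/mol, by 0.1 kcal/mol.

Taking the counted pairs of the class together, 562 pairs of 457 reactions, the sizes of the moves have these medians: 1.0 kcal/mol for a barrier, 0.1 kcal/mol for a gap; for eight of ten gaps the move is 0.3 kcal/mol or less; among the 276 pairs with a called gap in electronic energy the order is the same in the zero-point-corrected energy for 256, the other way round for none and too close to call for 20; this pair is among those counted.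

Where a further pair of the class comes in, the estimate of the gap in the zero-point-corrected energy is the gap in electronic energy, to within 0.3 kcal/mol in eight cases of ten; a barrier by itself moves by 1.0 kcal/mol in the median, at least twice as far as a gap (0.1 kcal/mol); none of these numbers says how accurate the harmonic treatment is.

For this pair the gap's move is 0.1 kcal/mol: within the 0.3 kcal/mol that covers eight cases of ten; the order of the two holds, with the trifluoromethyl member the lower in electronic energy as in the zero-point-corrected energy.

How often such an estimate holds was counted on some computed cases of the class; for further cases it may hold less often.

A basis as small as def2-SVP describes oxidised sulfur poorly. Outside that comparison, on the same geometries, the more reliable ωB97M-V/def2-TZVP gives electronic barriers of 25.9 kcal/mol for the tert-butyl member and 16.3 kcal/mol for the trifluoromethyl member.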